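Shown `FC(F)(F)c1ccc(-c2cc[c:4]([N:8]=[N+:7]=[N-:9])[n:2]c2)cc1>>FC(F)(F)c1ccc(-c2cc[c:4]3[n:8][n:7][n:9][n:2]3c2)cc1`, the forecaster thought at once of the lone pair on the ring nitrogen N2 reaching for the terminal nitrogen N9 of the azide group. As drawn, from left to right, this step is an azide-tetrazole ring closure.

What do the structures themselves say? The azide group stands on C4, and C4 is bonded to N2 inside the six-membered ring. Along the chain, N8 is bonded to C4, N7 stands in the middle with a formal plus charge, and N9 is the end with a formal minus charge. The new bond is N2-N9. The product, `FC(F)(F)c1ccc(-c2cc[c:4]3[n:8][n:7][n:9][n:2]3c2)cc1`, carries a five-membered ring fused to the six-membered one, and no formal charge remains in it. A phenyl ring bearing the trifluoromethyl group sits on the ring carbon across from C4.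

How high should the barrier be? The forecaster reasoned that two things would govern it: the readiness of N2 to attack and the cost of bending the azide. It thought the aryl group would pull some electron density away from N2. That pull should make the climb a little harder. It guessed a figure for the barrier from these considerations.

Where should the saddle point lie, and how close should N9 stand to N2 there? The forecaster expected the azide to bend strongly as N9 moved in toward N2. It guessed a length for N2-N9 between the starting separation and the final ring bond. It assumed a nearly thermoneutral step with a partly made bond. It concluded that the transition state would be central.

Now the calculation, and the shape of the path. The path has a single stage.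

How high is the climb? Barriers are counted from the minimum at the reactant end of the path; unless something else is named they are given in electronic energy, in the gas phase, at ωB97M-V/def2-TZVP//B3LYP-D3(BJ)/def2-SVP. Keeping the structures of the saddle point and of the minima on both sides as B3LYP-D3(BJ)/def2-SVP gave them, the barrier in electronic energy above the minimum at the reactant end of the path in the gas phase is 20.9 kcal/mol at B3LYP-D3(BJ)/def2-SVP, 20.8 kcal/mol at B3LYP-D3(BJ)/def2-TZVP, 22.8 kcal/mol at M06-2X/6-311+G(d,p), 22.2 kcal/mol at ωB97X-D/def2-SVP and 20.4 kcal/mol at ωB97M-V/def2-TZVP. The blind forecast of 22.0 kcal/mol for the barrier in electronic energy above the minimum at the reactant end of the path at ωB97M-V/def2-TZVP//B3LYP-D3(BJ)/def2-SVP in the gas phase was 1.6 kcal/mol too high, which counts as a hit.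

What does the step deliver at its far end? Closing the ring comes with a reaction energy of -3.7 kcal/mol in electronic energy between the minima at the two ends of the path at ωB97M-V/def2-TZVP//B3LYP-D3(BJ)/def2-SVP in the gas phase. At this level, the step runs further downhill than the nearly thermoneutral one the forecaster assumed.

How close do the two nitrogens come at the top of the climb? The bond ends as N2-N9 measuring 1.35 Å at the product end of the path. The distance to compare is N2-N9 measuring 1.97 Å at the transition state. As for this distance, the forecast of 1.95 Å for N2-N9 was 0.02 Å too short, which counts as a hit.

How far have the bonds come, and where does that put the saddle point? By bond order is meant the Wiberg bond order in the IAO basis, by charge the IAO charge, at B3LYP-D3(BJ)/def2-SVP. Three bonds carry the change: N2-N9 with a bond order of 0.46 at the transition state, C4-N8 with a bond order of 1.19 and N7-N9 with a bond order of 2.09. The charge on the ring nitrogen starts at -0.31 e on N2 at the reactant end of the path and stands at -0.17 e on N2 at the transition state. The end of the azide chain shows -0.13 e on N9 at the reactant end of the path and then -0.07 e on N9 at the transition state. N2-N9 has covered 37% of the way to its product bond order. The blind forecast that the transition state would be central does not hold: the saddle point is early.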